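One bond has to be made in `COC/[N:6]=[C:4](\C)[N-:1][N+:2]#[C:8]C>>COC[n:6]1[c:8](C)[n:2][n:1][c:4]1C`, and none has to be broken outright: C8-N6 forms. As drawn, from left to right, this step is a ring closure of an N-imidoyl nitrile imine to a 4H-1,2,4-triazole. Reading the drawing as someone who plans ring syntheses, I start with the open chain. N6 carries the methoxymethyl group and is double-bonded to C4, which carries a methyl group. C4 is joined to N1, which bears the formal minus charge, and N1 is joined to N2, which bears the formal plus charge. N2 is triple-bonded to C8, and C8 carries the other methyl group. N6 and C8 are the atoms that meet, so a ring of five atoms closes: N6, C8, N2, N1 and C4. Both formal charges are gone in the drawn product. Writing the ring with localised double bonds, N1-C4 rises to a double bond, C4-N6 drops to a single bond, and C8-N2 drops to a double bond.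

That leaves two practical questions. How high is the barrier to this closure, and how much does the number change with the level of theory? The saddle point and the minima on both sides were optimised at B3LYP-D3(BJ)/def2-SVP, and every other level here is a single point on those geometries. The level is B3LYP-D3(BJ)/def2-SVP in the gas phase and the energies are given in electronic energy, unless something else is named; a barrier is counted from the reactant at its lowest located minimum.

I begin with the level that supplied the geometries, where the calculation has a barrier of 4.7 kcal/mol in electronic energy above the reactant at its lowest located minimum at B3LYP-D3(BJ)/def2-SVP in the gas phase. The balance for the whole step is a reaction energy in electronic energy between the separate, relaxed molecules of the two sides at B3LYP-D3(BJ)/def2-SVP in the gas phase that comes to -57.0 kcal/mol.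

Now the other levels, one at a time. Next comes a barrier of 3.7 kcal/mol in electronic energy above the reactant at its lowest located minimum at ωB97M-V/def2-TZVP//B3LYP-D3(BJ)/def2-SVP in the gas phase. For the whole step, this calculation has a reaction energy in electronic energy between the separate, relaxed molecules of the two sides at ωB97M-V/def2-TZVP//B3LYP-D3(BJ)/def2-SVP in the gas phase that comes to -63.3 kcal/mol. The remaining level brings a barrier of 4.5 kcal/mol in electronic energy above the reactant at its lowest located minimum at ωB97X-D/6-311+G(d,p)//B3LYP-D3(BJ)/def2-SVP in the gas phase. Its balance for the step is a reaction energy in electronic energy between the separate, relaxed molecules of the two sides at ωB97X-D/6-311+G(d,p)//B3LYP-D3(BJ)/def2-SVP in the gas phase that comes to -62.7 kcal/mol. How far does that last barrier sit from the one I began with? Going from B3LYP-D3(BJ)/def2-SVP to ωB97X-D/6-311+G(d,p)//B3LYP-D3(BJ)/def2-SVP, in electronic energy in the gas phase, moves the barrier, counted from the reactant at its lowest located minimum, by 0.2 kcal/mol, which counts as about the same.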